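In the step `C=[C:5](O)[C:3](=[O:1])/[C:9](O)=[C:2](\C)N>>C=[C:5](O)[C@@:2](C)(N)[C:9](O)=[C:3]=[O:1]`, a hydroxyl group and a methylene end sit on C5, the carbonyl oxygen O1 on C3, a hydroxyl group on C9, and a methyl group and an amino group on C2. The steps classed with this one are steps that start from one molecule, taken from two public data sets and computed anew; they share one pattern of bonds with it: a carbon-carbon bond forms, a carbon-carbon bond breaks, a carbon-carbon single bond becomes a double bond and a carbon-carbon double bond becomes a single bond. In the steps of one class the same bonds change and the same ones share an atom; the members have at most 10 non-hydrogen atoms. The reactant is an unbranched chain of six carbon atoms: the methylene carbon, C5, C3, C9, C2 and the methyl carbon. Two enol units flank the ketone carbon C3, the methylene carbon with C5 on one side and C9 with C2 on the other, and the pair C9 and C2 is an enamine as well. C5, with its methylene end and its hydroxyl group, changes its point of attachment from C3 to C2, the two carbons joined to C9. C3-C5 breaks and C5-C2 forms in the same step. C3-C9 rises to a double bond, and C9-C2 drops to a single bond. At the saddle point C5, C3, C9 and C2 form a ring of four atoms, and O1 lies outside it. The product, `C=[C:5](O)[C@@:2](C)(N)[C:9](O)=[C:3]=[O:1]`, is a ketene: C3 now bears O1 and C9 and no other atom, with double bonds to both. C2 has become a stereocentre that bears the methyl group, the amino group, C9 and C5, and the carbon chain branches there. One level throughout, B3LYP-D3(BJ)/def2-SVP, gas phase, geometries and harmonic frequencies included; in this class one molecule passes through the saddle point; each barrier is taken from the minimum at the reactant end of the path. The energy that vibrations keep at absolute zero, the zero-point energy, differs between starting point and saddle point: that difference is added to the electronic barrier. A correction of -2.7 kcal/mol leads from this step's barrier of 69.7 kcal/mol in electronic energy to 67.0 kcal/mol with zero-point energy. Among 812 steps of this class the correction runs from -3.5 kcal/mol to -1.4 kcal/mol in four cases of five, with -2.6 kcal/mol as its median; the step told here lies inside that range. A margin of 1.2 kcal/mol around the electronic barrier less 2.6 kcal/mol took in at least four in five of these steps: keep it for a further step. Applied here the rule yields 67.1 kcal/mol, the calculation 67.0 kcal/mol; that leaves 0.1 kcal/mol, which is inside the margin.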